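A: The forecaster saw only the drawn structures, the list of bonds that change, the chair ring that was asked for, and the method. It saw no energy, no distance and no bond order. The reactant is `C=CCOC(=C)CO`, with labels `OC[C:7]([O:5][CH2:4][CH:6]=[CH2:2])=[CH2:1]`, and the product is `C=CCCC(=O)CO`.

B: Read the connectivity to me before we go on.

A: O5 links C7 to C4. C7 carries a double bond to C1 and a hydroxymethyl group. C4 is joined to C6, and C6 carries a double bond to C2. On the way to the product C1-C2 forms and O5-C4 breaks. C7-O5 rises to a double bond, and so does C4-C6. C1-C7 drops to a single bond, and so does C6-C2. The six reacting atoms make up one ring.

B: How did the forecaster get from there to a barrier?

A: The forecaster reasoned that the hydroxymethyl group on C7 would steady the carbonyl character as it develops. It also thought that the hydroxyl group could lend O5 some further stabilisation. It therefore expected a barrier somewhat under that of an unsubstituted ether of this type.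

B: And the two distances?

A: The forecaster judged the carbon-oxygen bond to be the weaker and the polar one, so it expected that bond to loosen while the carbon ends were still apart. The breaking bond should then be clearly stretched, and the forming contact should still be long.

B: What about the position of the saddle point?

A: The forecaster argued that making a carbonyl group from an enol ether should release much energy. It concluded that the saddle point would come early.

B: Then turn to the optimised geometry. Which distance does the forming bond show?

A: The chair saddle point has a C1-C2 distance of 2.42 Å at the transition state. On that contact, the forecast of 2.25 Å for C1-C2 is 0.17 Å shorter than the calculated value.

B: And the ether bond?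

A: That bond starts from an O5-C4 distance of 1.43 Å at the reactant end of the path, and the located structure has an O5-C4 distance of 1.90 Å at the transition state. The forecast of 1.95 Å for O5-C4 is 0.05 Å longer than the calculated value and counts as a hit.

B: How high is the climb? Give me the convention beforehand.

A: For the energies, what follows is electronic energy at ωB97M-V/def2-TZVP on geometries from B3LYP-D3(BJ)/def2-SVP in the gas phase wherever nothing else is named, with each barrier counted from the reactant at its lowest located minimum. The calculation finds a barrier in electronic energy above the reactant at its lowest located minimum at ωB97M-V/def2-TZVP//B3LYP-D3(BJ)/def2-SVP in the gas phase that comes to 30.4 kcal/mol. As to the height, the blind forecast of 27.0 kcal/mol for the barrier in electronic energy above the reactant at its lowest located minimum at ωB97M-V/def2-TZVP//B3LYP-D3(BJ)/def2-SVP in the gas phase lies 3.4 kcal/mol under the calculated value.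

B: Where does the path end in energy?

A: The product side comes out with a reaction energy in electronic energy between the separate, relaxed molecules of the two sides at ωB97M-V/def2-TZVP//B3LYP-D3(BJ)/def2-SVP in the gas phase that comes to -22.6 kcal/mol.

B: How far have the two bonds come at the top? Say what your measures are.

A: A word on definitions: charges are IAO charges and bond orders are Wiberg bond orders in the IAO basis, at B3LYP-D3(BJ)/def2-SVP. By these measures C1-C2 stands at 28% of its change in bond order at the transition state, while O5-C4 stands at 50% of its change in bond order. Over both bonds, the two forming and breaking bonds have made 39% of their change in bond order on average.

B: Which leaves the place of the saddle point on the path.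

A: The blind forecast that the transition state would be early holds: the saddle point is early.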